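In `COc1cc[n:3]cc1.C=CC[CH2:7][Br:2]>>C=CC[CH2:7][n+:3]1ccc(OC)cc1.[Br-:2]`, N3 is a ring nitrogen with two ring carbons beside it, and a methoxy group stands on the ring carbon opposite N3. The ring of `COc1cc[n:3]cc1` has six atoms. C7 is a methylene carbon that carries Br2, and its one carbon neighbour is a second methylene group, which is joined to the alkene of the chain. N3-C7 forms and C7-Br2 breaks in the same step, which leaves a positive charge on the ring nitrogen of `C=CCC[n+]1ccc(OC)cc1` beside the bromide ion `[Br-]`.

The step drawn here, read from left to right, is a Menshutkin-type alkylation of an azine at nitrogen by an alkyl halide.

The forecaster reasoned that the methoxy group feeds electron density through the ring to the lone pair of N3. That nitrogen should be a better nucleophile than the nitrogen of plain pyridine, and the barrier should come out somewhat lower. The forecaster judged that C7 should act as an ordinary primary alkyl bromide. The double bond was thought to be too far away to delocalise charge. Bromide should be a good leaving group. The forecaster argued that the new nitrogen-carbon bond and the solvation of the two ions should outweigh the loss of the carbon-bromine bond. The reaction should therefore release energy.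

The first question for the calculation is how high the saddle point stands. For all that follows, energies are given in electronic energy at ωB97M-V/def2-TZVP//B3LYP-D3(BJ)/ma-def2-SVP (with p functions on hydrogen) in a conductor-like polarizable continuum model of acetonitrile, unless something else is named, and a barrier is counted from the separated molecules; the geometries were optimised in that medium too. The calculation gives a 15.9 kcal/mol barrier in electronic energy above the separated molecules at ωB97M-V/def2-TZVP//B3LYP-D3(BJ)/ma-def2-SVP (with p functions on hydrogen) in a conductor-like polarizable continuum model of acetonitrile. The blind forecast of 21.0 kcal/mol for the barrier in electronic energy above the separated molecules at ωB97M-V/def2-TZVP//B3LYP-D3(BJ)/ma-def2-SVP (with p functions on hydrogen) in a conductor-like polarizable continuum model of acetonitrile was 5.1 kcal/mol too high.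

That figure is the bare electronic one, and the kinds of energy can now be taken in turn. Zero-point energy is the vibrational energy that a molecule keeps even in its lowest vibrational state. Once it is included, the saddle point shows a 16.2 kcal/mol barrier in electronic energy with zero-point energy above the separated molecules at ωB97M-V/def2-TZVP//B3LYP-D3(BJ)/ma-def2-SVP (with p functions on hydrogen) in a conductor-like polarizable continuum model of acetonitrile. The enthalpy scale has a 16.6 kcal/mol barrier in enthalpy above the separated molecules at ωB97M-V/def2-TZVP//B3LYP-D3(BJ)/ma-def2-SVP (with p functions on hydrogen) in a conductor-like polarizable continuum model of acetonitrile. The harmonic free energy brings a 26.1 kcal/mol barrier in free energy (harmonic, 1 atm) above the separated molecules at ωB97M-V/def2-TZVP//B3LYP-D3(BJ)/ma-def2-SVP (with p functions on hydrogen) in a conductor-like polarizable continuum model of acetonitrile. The treatment of the low modes after Grimme brings a 28.4 kcal/mol barrier in free energy (low modes after Grimme, 1 atm) above the separated molecules at ωB97M-V/def2-TZVP//B3LYP-D3(BJ)/ma-def2-SVP (with p functions on hydrogen) in a conductor-like polarizable continuum model of acetonitrile. The other standard state yields a 24.2 kcal/mol barrier in free energy (harmonic, 1 M) above the separated molecules at ωB97M-V/def2-TZVP//B3LYP-D3(BJ)/ma-def2-SVP (with p functions on hydrogen) in a conductor-like polarizable continuum model of acetonitrile. With the low modes after Grimme it yields a 26.5 kcal/mol barrier in free energy (low modes after Grimme, 1 M) above the separated molecules at ωB97M-V/def2-TZVP//B3LYP-D3(BJ)/ma-def2-SVP (with p functions on hydrogen) in a conductor-like polarizable continuum model of acetonitrile.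

All of these are counted from the separated molecules. The reactant end of the path has a minimum of its own. The bare electronic scale gives a 19.5 kcal/mol barrier in electronic energy above the complex of the two partners at ωB97M-V/def2-TZVP//B3LYP-D3(BJ)/ma-def2-SVP (with p functions on hydrogen) in a conductor-like polarizable continuum model of acetonitrile. The harmonic free energy gives a 19.9 kcal/mol barrier in free energy (harmonic, 1 atm) above the complex of the two partners at ωB97M-V/def2-TZVP//B3LYP-D3(BJ)/ma-def2-SVP (with p functions on hydrogen) in a conductor-like polarizable continuum model of acetonitrile. Counted from the complex of the two partners the barrier in electronic energy at B3LYP-D3(BJ)/ma-def2-SVP (with p functions on hydrogen) in a conductor-like polarizable continuum model of acetonitrile is 4.5 kcal/mol higher than counted from the separated molecules. The depth of the complex is no sharp number here: in a double-zeta basis close partners borrow each other's basis functions, and that lowers both the complex and the transition state by a few kcal/mol against the separated molecules.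

The step has a reaction energy in electronic energy between the minima at the two ends of the path at B3LYP-D3(BJ)/ma-def2-SVP (with p functions on hydrogen) in a conductor-like polarizable continuum model of acetonitrile that comes to -27.4 kcal/mol. The path has a reaction energy in electronic energy between the minima at the two ends of the path at ωB97M-V/def2-TZVP//B3LYP-D3(BJ)/ma-def2-SVP (with p functions on hydrogen) in a conductor-like polarizable continuum model of acetonitrile that comes to -24.0 kcal/mol. The reaction has a reaction energy in electronic energy between the separate, relaxed molecules of the two sides at ωB97M-V/def2-TZVP//B3LYP-D3(BJ)/ma-def2-SVP (with p functions on hydrogen) in a conductor-like polarizable continuum model of acetonitrile that comes to -21.7 kcal/mol. The blind forecast of -12.0 kcal/mol for the reaction energy in electronic energy between the separate, relaxed molecules of the two sides at ωB97M-V/def2-TZVP//B3LYP-D3(BJ)/ma-def2-SVP (with p functions on hydrogen) in a conductor-like polarizable continuum model of acetonitrile was 9.7 kcal/mol too high.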